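Seeing the structures, the forecaster thought of a double hydrogen transfer in one molecule. The reactant is `C=C(CN)C(N)=O` and the product is `[H]/N=C/C(=C)C(N)O`. With labels the step reads `C=C([C:7](N)=[O:9])[CH2:5][NH2:4]>>[H]/[N:4]=[CH:5]/C(=C)[CH:7](N)[OH:9]`. Four bonds to hydrogen are involved. C5-H5 breaks and C7-H5 forms, which puts the hydrogen of the methylene carbon on the amide carbon. N4-H4 breaks and O9-H4 forms, which puts an amine hydrogen on the amide oxygen. In the drawn structures C5-N4 rises to a double bond and C7-O9 drops to a single bond.

The forecaster pictured H5 as a hydride-like fragment handed to C7 in a cramped arrangement with poor overlap. The forecaster reasoned that this carbon-to-carbon shift should set the cost, so the barrier was expected to be very high. It reasoned that the product should lie above the reactant, because the amide group is given up for a tetrahedral carbon and the new imine would repay only part of that. The forecaster concluded that the transition state would be late, with both hydrogens expected to be well over toward their new partners. The forecaster judged the carbon-hydrogen bond to be the harder one to break and expected it to be the most stretched. The nitrogen-hydrogen bond was expected to be stretched as well, though somewhat less.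

Now the calculated saddle point. The reacting atoms form a ring of six atoms there. For the four bonds to hydrogen the calculation gives lengths of 1.46 Å for C7-H5 and 1.71 Å for O9-H4 and 1.93 Å for C5-H5 and 1.05 Å for N4-H4 at the transition state.

Distances alone do not say what share of its change each bond has made, and for that the bond orders are needed: the charges are IAO charges and the bond orders are of Wiberg's kind, in the IAO basis, at B3LYP-D3(BJ)/def2-SVP on the data set's geometries. For the two breaking bonds, the bond order of N4-H4 at the transition state, 0.75, is larger than that of C5-H5, 0.22. For the two forming bonds, the bond order of C7-H5 at the transition state, 0.47, is larger than that of O9-H4, 0.13. As shares of the change between reactant and product, C5-H5 stands at 76% of its change in bond order at the transition state, and C7-H5 stands at 51% of its change in bond order. For the hydrogen on nitrogen, N4-H4 stands at 18% of its change in bond order, and O9-H4 stands at 14% of its change in bond order. Over the whole set, on average the four forming and breaking bonds stand at 40% of their change in bond order. The heavy-atom frame at the same geometry shows C5-N4 with a bond order of 1.51 and C7-O9 with a bond order of 1.37. On the hydride-like picture of the carbon-bound hydrogen, the calculation gives a charge of -0.10 e on H5, beside a charge of 0.30 e on H4.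

The next question is how high this saddle point stands, and here a convention is needed: barriers are counted from the reactant as the data set optimised it on its own; unless something else is named they are given in electronic energy, in the gas phase, at B3LYP-D3/TZVP. The energies are the RGD1 data set's own, at B3LYP-D3/TZVP; the set assigned the saddle point to this reaction with a trained classifier and reports no path followed from it at a DFT level; bond orders and charges are ours, at B3LYP-D3(BJ)/def2-SVP on the data set's geometries. The calculation gives a 78.5 kcal/mol barrier in electronic energy at B3LYP-D3/TZVP in the gas phase (above the reactant as the data set optimised it on its own). Between the two sides it gives a reaction energy of 24.9 kcal/mol in electronic energy at B3LYP-D3/TZVP in the gas phase (between the molecules of the two sides, each as the data set optimised it on its own). For the way back from the product it gives a reverse barrier of 53.6 kcal/mol in electronic energy at B3LYP-D3/TZVP in the gas phase (above the product as the data set optimised it on its own).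

That leaves the four guesses, one at a time. On the height: the blind forecast of 62.0 kcal/mol for the barrier in electronic energy at B3LYP-D3/TZVP in the gas phase (above the reactant as the data set optimised it on its own) came out 16.5 kcal/mol too low. On the carbon-hydrogen bond that breaks: the blind forecast of 1.42 Å for C5-H5 at the transition state came out 0.51 Å too short. On the nitrogen-hydrogen bond that breaks: the forecast of 1.30 Å for N4-H4 came out 0.25 Å too long. On the look of the saddle point: the blind forecast that the transition state would be late does not hold: this is an early transition state.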